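The part that moves in each molecule is one single bond between two aromatic rings, and a sound answer begins there. In compound P, `CC(C)(C)c1c[c:4]([Cl:7])[c:2](-[n:6]2[c:1]([S:5]CC(=O)Nc3ccc(C#CC(=O)O)cc3Cl)nn[n:3]2)[cH:9]c1`, that bond is N6-C2: N6 is a nitrogen of a five-membered ring holding four nitrogens and one carbon, and C2 belongs to a benzene ring. In compound Q, `CC1(N)CCN(c2cc3[nH][n:16][c:11](-[c:10]4[cH:12]ccc(Cl)[c:14]4[Cl:15])[c:17]3[n:13]c2)CC1`, the bond is C11-C10: C11 is a carbon of a five-membered ring with two adjacent nitrogens, fused to a six-membered ring with one nitrogen, and C10 belongs to a benzene ring. Each shows the passage of two joined aromatic rings through one plane.

Four atoms flank each bond, two on each ring, and these are the atoms to name first. Around N6-C2 of compound P, N3 is bare, C1 bears a sulfur substituent, C9 bears a hydrogen and C4 bears a chlorine. Around C11-C10 of compound Q, C14 bears a chlorine, C12 bears a hydrogen, C17 belongs to a fused ring and N16 is bare. Set side by side, the two benzene ends carry the same pair of flanking groups, and each five-membered end has one bare nitrogen. The difference lies at the remaining flank: compound P has a sulfur atom leading out to a chain, whereas compound Q has a ring-fusion carbon. The atoms to watch lie one bond further out: S5, H9 and Cl7 in compound P, and N13, H12 and Cl15 in compound Q.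

Compound P also carries a tert-butyl group on the benzene carbon opposite C2, and its sulfur chain runs through an amide to a chlorinated benzene ring bearing a carboxylic acid on a carbon-carbon triple bond. Compound Q has a second chlorine beside C14 and a piperidine ring with amino and methyl groups on one carbon. They differ far from the moving part too, and the numbers hold all of it.

Which atoms pass one another as the rings line up? In the flat form of compound P C1 lines up with C9, and N3 with C4. At the saddle point C17 of compound Q faces C12 and N16 faces C14.

The medium is the gas phase, the energy electronic, the zero the starting minimum. The neural network potential OrbMol v2 stands in for ωB97M-V/def2-TZVPD throughout; each barrier comes from one starting conformer only. In each case one way over the top was computed, and others may exist.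

The account of compound P opens with the turning angle. At the start the twist about N6-C2 of compound P is about 80°, at the saddle point 1°, at the end about 90°. At the saddle point the torsion C1-N6-C2-C4 of compound P comes to 179°. At the saddle point S5···H9 of compound P is down to 2.28 Å. N3···Cl7 of compound P at 2.85 Å is the closest contact on its side at the saddle point. N6-C2 of compound P reads 1.43 Å at the saddle point, against 1.42 Å at the start and 1.42 Å at the end. The angle N6-C2-C9 of compound P moves from 120° through 119° at the saddle point to 120°. Start and end of compound P differ by 0.5 kcal/mol and count as level. The passage takes a climb of 10.9 kcal/mol to the saddle point for compound P.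

The account of compound Q runs in the same order. The twist of one ring against the other of compound Q goes from about 45° at the start to 0° at the saddle point and to about 45° at the end. At the saddle point the torsion angle C17-C11-C10-C14 of compound Q comes to 180°. N13···H12 of compound Q at 2.19 Å is the closest contact on its side at the saddle point. At the saddle point N16···Cl15 of compound Q is down to 2.89 Å. C11-C10 of compound Q moves from 1.47 Å through 1.48 Å at the saddle point to 1.47 Å. The angle C17-C11-C10 of compound Q moves from 127° through 128° at the saddle point to 127°. The two minima of compound Q lie 0.0 kcal/mol apart, too little to call one the lower. This turn meets a 1.8 kcal/mol barrier for compound Q.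

Which of the two barriers is the higher? The barrier of compound P is 9.1 kcal/mol higher than that of compound Q.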